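A: Start with the bond that forms and the bond that breaks in this step: `[Pd+:3](<-[OH:4][B-:5](O)([c:6]1cccs1)O)([c:1]1cc(C(N[C@H]2CN(CCN(CC)C2)C)=O)c(OC)nc1N)<-[P:2](C(C)(C)C)(C(C)(C)C)C(C)(C)C>>[Pd:3]([c:6]1sccc1)([c:1]1c(nc(OC)c(C(N[C@@H]2CN(CC)CCN(C)C2)=O)c1)N)(<-[OH:4][B:5](O)O)<-[P:2](C(C)(C)C)(C(C)(C)C)C(C)(C)C`

B: The bond Pd3-C6 is completed, and C6-B5 is lost. In kind, the step is a transmetalation from a bound boronate.

A: What supplied the geometries?

B: Both geometries and energies were obtained with OrbMol v2, a neural network potential.

A: What sits on the metal and on boron?

B: Pd3 carries P2, O4 and C1, a carbon of a pyridine ring with amino, methoxy and amide groups. The phosphine is tri-tert-butylphosphine, bound through P2. B5 carries O4, further hydroxyl oxygens and C6 of a thiophene ring. C6 already touches Pd3 at the start, though the drawing shows no bond between the two.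

A: A forecaster saw this drawing alone. The forecaster read the four-membered ring of Pd3, O4, B5 and C6 as already in place, with C6 leaning into the vacant site opposite P2 and no ligand needing to leave. The negative charge on the borate was taken to enrich the thienyl ring, making C6 a good nucleophile toward the cationic metal. The forecaster therefore pictured a small barrier, with a slide of C6 into a true sigma bond, a rotation of the ring and a flattening of B5, plus some cost from ring strain and the tert-butyl groups. The saddle point was placed fairly early to middling, with the forming bond already near its final length and the breaking bond partly stretched. The collapse of charge separation between metal and borate, together with a strong new metal-carbon bond, led the forecaster to call the step clearly downhill, with a hydrogen bond perhaps helping the weak donor O4 opposite C1.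

B: Now the calculation, and first the forming bond. Pd3-C6 is 2.13 Å in the transition structure, against 2.33 Å at the start and 2.03 Å at the end. For the forming bond at the saddle point the forecast was 2.19 Å, 0.06 Å too long.

A: What stands behind the method?

B: The potential was fitted to ωB97M-V with def2-TZVPD.

A: And the breaking bond?

B: At the start C6-B5 is 1.66 Å, at the transition state 1.97 Å. On the breaking bond at the saddle point the forecaster gave 1.87 Å, which is 0.10 Å too short. The total of the angles between the oxygens at B5 reads 343° at the transition state, against 331° at the start and 360° at the end. At the start B5-O4 is 1.53 Å, at the saddle point 1.47 Å, at the end 1.40 Å.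

A: How do the ligands on the metal arrange themselves?

B: At the transition state the four atoms on Pd3 pair off, C6 across from P2 and O4 across from C1. At the start Pd3-O4 is 2.17 Å, at the saddle point 2.23 Å. Pd3-P2 is 2.34 Å at the start, 2.39 Å at the transition state and 2.45 Å at the end.

A: And the energies?

B: Gas-phase electronic energy is meant, measured from the first minimum. The step needs a 6.8 kcal/mol barrier. The path was followed from one starting conformer. The guess for the barrier, 9.0 kcal/mol, came out 2.2 kcal/mol too high. The step ends 5.3 kcal/mol below its start. The end faces a return barrier of 12.1 kcal/mol. The guess for the end minus the start, -15.0 kcal/mol, was 9.7 kcal/mol too low.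

A: What lies beyond this step?

B: Only this one step of the cycle was calculated.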